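`CC(C)=[C:9]=[O:8].O=[C:2]=[C:7](Cl)Cl`

Bonds to make and change: C7-C9 forms and C2-O8 forms, and in the same step C7-C2 drops to a single bond and C9-O8 drops to a single bond. The whole reaction as drawn is `CC(C)=[C:9]=[O:8].O=[C:2]=[C:7](Cl)Cl>>CC(C)=[C:9]1[O:8][C:2](=O)[C:7]1(Cl)Cl`.

One molecule is dimethylketene, `CC(C)=[C:9]=[O:8]`. Its backbone is a chain of three atoms joined by two double bonds: a carbon with two methyl groups on it, then C9, then O8. C9 is the middle atom of that chain and has no substituent of its own. The methyl groups sit one atom away from C9, on a carbon that carries no label.

The other molecule is dichloroketene, `O=[C:2]=[C:7](Cl)Cl`. It has the same kind of chain: C7 with two chlorines on it, then C2, then an oxygen with no label. Here C2 is the middle atom, and the chlorines sit directly on a reacting atom, C7.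

The product is `CC(C)=[C:9]1[O:8][C:2](=O)[C:7]1(Cl)Cl`. It holds a four-membered ring of three carbons and one oxygen. Going round it, the atoms run C9, O8, C2, C7 and back to C9.

Now to where everything ends up. The carbon with the two methyl groups stays outside the ring, still doubly bonded to C9, and keeps both methyl groups. O8 is the ring oxygen, with C9 on one side and C2 on the other. C2 keeps its unlabelled oxygen as a carbonyl group pointing out of the ring formula, and its ring neighbours are O8 and C7. C7 keeps both chlorines and now has four single bonds, to the two chlorines, C2 and C9. None of the ring atoms carries a hydrogen.

For this reaction's class there is a card, counted over 37 reactions that we computed ourselves; as drawn, each is a [2+2] cycloaddition of two ketenes to a 4-alkylidene beta-lactone (the diketene type), and each has a path that joins its two ends; all of them pair two disubstituted ketenes. Energies are electronic energies at ωB97M-V/def2-TZVP//B3LYP-D3(BJ)/def2-SVP in the gas phase; a barrier counts from the separated molecules. Eight of ten barriers of the card lie between 12.7 kcal/mol and 23.3 kcal/mol; the median is 16.9 kcal/mol. The card's test on itself: each member is left out in turn and given the median of the others; the mean absolute error is 3.6 kcal/mol, and 38% of the estimates lie within two kcal/mol. The card's estimate for this reaction, made without it, comes to 16.8 kcal/mol. Calculated, the barrier is 25.5 kcal/mol. That lies over the upper end of the span of the card's middle eight tenths. At 8.7 kcal/mol too low, the estimate's miss is larger than the card's mean error of 3.6 kcal/mol. At the saddle point, C7-C9 measures 1.76 Å to 2.11 Å in eight of ten of the card's reactions, 1.99 Å by the card's estimate and 2.12 Å in the calculation; C2-O8 measures 2.18 Å to 2.48 Å in eight of ten of the card's reactions, 2.36 Å by the card's estimate and 2.04 Å in the calculation. By how far its bonds have changed, this is an early transition state.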